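What actually sits on the reacting atoms of `CC(C)[C:4](C)=[C:2]=O.CC(C)[CH:9]=[O:8]>>CC(C)[C@@:4]1(C)[C:2](=O)[O:8][C@@H:9]1C(C)C`? C4 bears a methyl group and an isopropyl group, C9 bears an isopropyl group and a hydrogen, and C2 bears only its oxygen beside C4. O8 is bonded to C9 and to nothing else.

The step drawn here, read from left to right, is a [2+2] cycloaddition of a ketene with a carbonyl compound to a beta-lactone.

Which bonds must change? C4-C9 forms and C2-O8 forms. C4-C2 drops to a single bond, and C9-O8 drops to a single bond. The lactone ring as drawn has four atoms. Any talk of progress along a bond needs a measure: by bond order is meant the Wiberg bond order in the IAO basis.

What could one reason from these structures alone? The forecaster reasoned that C2 would be the electrophilic site of the ketene and that the lone pairs on O8 would be available to it. The forecaster argued that C4-C9 would be harder to make because alkyl groups would stand in the way at both C4 and C9. The forecaster expected C2-O8 to change before C4-C9, and it expected one transition state with two stages and a zwitterion-like region between them. The forecaster reasoned that the ketene pi systems would have to twist into alignment, and that the alkyl groups would shield C4 and make C2 less electrophilic. The forecaster concluded that the transition state should be central, with C2-O8 largely made and C4-C9 only partly formed.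

Before any height is trusted, its terms need stating: barriers are counted from the complex of the two partners; unless something else is named they are given in electronic energy, in the gas phase, at B3LYP-D3(BJ)/def2-SVP.

How high is the pass, then? The calculation gives a 28.7 kcal/mol barrier in electronic energy above the complex of the two partners at ωB97M-V/def2-TZVP//B3LYP-D3(BJ)/def2-SVP in the gas phase. Beside it stands a 26.3 kcal/mol barrier in electronic energy above the complex of the two partners at B3LYP-D3(BJ)/def2-SVP in the gas phase. The blind forecast of 32.0 kcal/mol for the barrier in electronic energy above the complex of the two partners at B3LYP-D3(BJ)/def2-SVP in the gas phase came out 5.7 kcal/mol too high.

Where does that pass lie? The transition state comes at 31% of the stretch of the path in which the bonds change. The blind forecast that the transition state would be central does not hold: the two forming bonds have made 34% of their change in bond order at the transition state, on average: by that measure (under 40% early, over 60% late) it is early; where it lies on the way, in per cent of the stretch, is another measure.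

Do the two new bonds change one after the other? C2-O8 reaches half of its change at 37% of the stretch of the path in which the bonds change, and C4-C9 reaches half of its change at 41% of that stretch. The blind forecast that C2-O8 would change before C4-C9 along the path stays open: the calculation does not settle it.

How many stages can one really count? The forecast that the path would run in two stages does not hold: the path runs in one stage.

How close do C4 and C9 stand further along, and C2 and O8? At 50% of the stretch of the path in which the bonds change the electronic energy at B3LYP-D3(BJ)/def2-SVP in the gas phase is 17.2 kcal/mol above the complex of the two partners, with C4-C9 at 2.11 Å (bond order 0.61), C2-O8 at 1.52 Å (0.78).

And the same four atoms, C4, C9, C2 and O8, near the close of the stretch? At 97% of that stretch the energy is -12.0 kcal/mol, with C4-C9 at 1.62 Å (bond order 0.92), C2-O8 at 1.38 Å (1.00).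

At 97% of that stretch the path is not yet at its end: the energy there lies 16.6 kcal/mol above the minimum at the product end of the path. The calculation closes with a -28.6 kcal/mol reaction energy in electronic energy between the minima at the two ends of the path at B3LYP-D3(BJ)/def2-SVP in the gas phase.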